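`C[C:7]1=[CH:1][C@@H:3](F)[O:2]1>>C[C:7](/[CH:1]=[CH:3]\F)=[O:2]`

`CC(C)(C)[C@H:3]1[CH:1]=[C:7](C)[O:2]1>>CC(C)(C)/[CH:3]=[CH:1]\[C:7](C)=[O:2]`

One class holds both reactions shown: taken from left to right as drawn, either one is a four-electron ring opening of a 2H-oxete.

The single change between the two reactions is the group on C3: a fluorine atom in the fluoro member, a tert-butyl group in the tert-butyl member. The left-hand side of each member is a four-membered ring with one oxygen atom and one carbon-carbon double bond, and the right-hand side is an open-chain ketone that carries a carbon-carbon double bond. The ring atoms are O2, C3, C1 and C7. In both members O2-C3 breaks, O2-C7 rises to a double bond, C1-C3 rises to a double bond and C7-C1 drops to a single bond. On both sides the changed group stands directly on C3, one of the atoms whose bonds change; C1 is its neighbour's position on both sides, and O2 is bonded to C3 on the left-hand side alone.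

One definition serves both members: right-hand side less left-hand side, taken between the reactant and the product, each at its lowest located minimum; what is compared throughout is the reaction energy at B3LYP-D3(BJ)/def2-SVP in the gas phase; a difference of 1.0 kcal/mol or less is too close to call; above that, the lower reaction energy is the more negative or less positive one; the four numbers rest on the structures optimised at B3LYP-D3(BJ)/def2-SVP, on which the harmonic frequencies are computed at the same level; each free energy is that of ideal gases at 1 atm and 298.15 K.

The fluoro member has a reaction energy of -23.9 kcal/mol in electronic energy, the tert-butyl member one of -21.9 kcal/mol; the difference comes to 2.0 kcal/mol, and the lower value belongs to the fluoro member.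

For the reaction energy in free energy the calculation returns -25.0 kcal/mol for the fluoro member and -22.7 kcal/mol for the tert-butyl member, so that the fluoro member lies 2.3 kcal/mol lower.

The difference, the tert-butyl member's reaction energy less the fluoro member's, is itself a reaction energy: that of a formal exchange, the tert-butyl member's reaction run forwards and the fluoro member's run backwards.

The step from electronic energy to free energy changes the reaction energy of the fluoro member by -1.1 kcal/mol and that of the tert-butyl member by -0.8 kcal/mol; the difference between the two changes by 0.3 kcal/mol, from +2.0 kcal/mol to +2.3 kcal/mol.

For 368 pairs from 264 reactions of the class, the median sizes are 1.4 kcal/mol for the shift of a reaction energy and 0.4 kcal/mol for the change of a difference; in eight pairs out of ten the change stays at 0.7 kcal/mol or less; of 303 pairs with a lower member in electronic energy, that member is still the lower in free energy in 290, the other one in none, and the call is too close in 13; this pair was itself counted.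

For a pair of the class that was not counted, take the difference as it stands in electronic energy and use that value in free energy: eight pairs out of ten stay within 0.7 kcal/mol; the ranking is kept in 290 of 303 ranked pairs; one reaction energy alone shifts by 1.4 kcal/mol in the median, at least double the 0.4 kcal/mol of a difference; whether the harmonic treatment is right in itself, these counts do not say.

This pair's own difference changes by 0.3 kcal/mol between the two settings, within the rule's 0.7 kcal/mol; the ranking is the same both times: the fluoro member lies lower in electronic energy and in free energy.

How often such an estimate holds was counted on some computed cases of the class; for further cases it may hold less often.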